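`O=[N+]([O-])c1ccc(-c2cc[c:9](-[c:1]3[n:2][o:6][c:4](=O)[o:3]3)cc2)cc1`

Notes on this step, groups at the reacting atoms, straight from the drawing. C1 carries the aryl carbon C9 and belongs to a five-membered ring that runs N2, O6, C4, O3 and back to C1; C4 also carries a carbonyl oxygen outside the ring. The two ring carbons next to C9 each bear a hydrogen and no other group. The whole step as drawn: `O=[N+]([O-])c1ccc(-c2cc[c:9](-[c:1]3[n:2][o:6][c:4](=O)[o:3]3)cc2)cc1>>O=[C:4]=[O:6].O=[N+]([O-])c1ccc(-c2cc[c:9]([N:2]=[C:1]=[O:3])cc2)cc1`

As drawn, from left to right, this step is a loss of carbon dioxide from a dioxazolone to an isocyanate (the Lossen type).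

On the left stands one molecule. Its benzene ring holds C9, and the carbon opposite C9 is joined to a second benzene ring, which has a nitro group opposite its own link. On the right stand two molecules. One is carbon dioxide, built from C4, O6 and the carbonyl oxygen of C4. The other is the isocyanate: a biaryl with the nitro group at one end and the chain C9, N2, C1, O3 at the other, with N2 doubly bonded to C1 and C1 doubly bonded to O3.

The one new bond on the product side is C9-N2. Three bonds are gone: C9-C1, N2-O6 and C4-O3. C1-O3 rises to a double bond. O6-C4 rises to a double bond as well. The neighbours of N2 are C1 and O6 on the left, C9 and C1 on the right. N2, C1 and C4 bear no hydrogen on either side.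

Each reaction energy is taken between the separate, relaxed molecules of the two sides; the geometries come from B3LYP-D3(BJ)/def2-SVP and stay the same at both levels; all energies are electronic energies in the gas phase. This step's reaction energy reads -40.0 kcal/mol at M06-2X/def2-TZVP and -38.4 kcal/mol at ωB97M-V/def2-TZVP; the shift is +1.6 kcal/mol. Over 256 counted steps of this class, the shift has a median of +1.6 kcal/mol, eight of ten from +1.4 kcal/mol to +1.9 kcal/mol; this step is among those counted and lies inside that span. With a further step of this class in hand, add 1.6 kcal/mol to the value at M06-2X/def2-TZVP, and the result estimates its reaction energy at ωB97M-V/def2-TZVP, usually to within 0.3 kcal/mol (how far the span above reaches from its median); such a margin covers the move from one level to the other and says nothing of the error left at the second. Worked on this step, -40.0 kcal/mol plus 1.6 kcal/mol makes -38.4 kcal/mol: the value at ωB97M-V/def2-TZVP, to the tenth.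

How often such an estimate holds was counted on some computed cases of the class; for further cases it may hold less often.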